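`C[N-:9][N+:2]#[C:4]c1ccc(F)cc1.[CH2:1]=[CH2:3]>>C[N:9]1[N:2]=[C:4](c2ccc(F)cc2)[CH2:1][CH2:3]1`

`CC[C:4]#[N+:2][N-:9]C.[CH2:1]=[CH2:3]>>CC[C:4]1=[N:2][N:9](C)[CH2:3][CH2:1]1`

Taken from left to right as drawn, each of the two reactions is a 1,3-dipolar cycloaddition of a nitrile imine to an alkene.

Same in both: the partner on the left-hand side, the alkene with its C1-C3 double bond, and the methyl group on N9. Left-hand side, each member: two separate molecules, that alkene and a nitrile imine with the chain C4, N2, N9, where C4 is triple-bonded to N2, N2 carries a formal plus charge and N9 a formal minus charge. Right-hand side, each member: one neutral molecule with a ring of five atoms, running N9, N2, C4, C1, C3. Two bonds form, C4-C1 and N9-C3, and these close the ring. C1-C3 drops to a single bond. C4-N2 is drawn triple on the left-hand side and double on the right-hand side. The one group changed is the group on C4: the 4-fluorophenyl group in the 4-fluorophenyl member, the ethyl group in the ethyl member. On both sides it sits directly on C4, an atom whose bonds change: on the left-hand side C4 is the end atom of the chain, on the right-hand side a ring atom between N2 and C1. The link to C4 runs through a ring carbon of the 4-fluorophenyl group and through the methylene carbon of the ethyl group.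

The same structures, those optimised in the gas phase, are used in both media; right-hand side less left-hand side, taken between the separate, relaxed molecules of the two sides: that is either member's reaction energy; reaction energies are ranked with their signs, the more negative being the lower, and not ranked at 1.0 kcal/mol or less apart; only the medium changes; the reaction energies stay electronic and at B3LYP-D3(BJ)/def2-SVP.

The 4-fluorophenyl member has a reaction energy of -68.8 kcal/mol in the gas phase, the ethyl member one of -67.1 kcal/mol; the two differ by 1.7 kcal/mol, with the 4-fluorophenyl member the lower.

In a conductor-like polarizable continuum model of toluene, -68.3 kcal/mol is computed as the reaction energy of the 4-fluorophenyl member, -66.3 kcal/mol as that of the ethyl member: the 4-fluorophenyl member is lower in reaction energy by 2.0 kcal/mol.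

On paper, the ethyl member's reaction forwards and the 4-fluorophenyl member's backwards add up to an exchange, whose energy is the ethyl member's reaction energy less the 4-fluorophenyl member's.

Between the gas phase and the conductor-like model of toluene the shifts in reaction energy are +0.5 kcal/mol for the 4-fluorophenyl member, +0.8 kcal/mol for the ethyl member; with its sign, the difference is +1.7 kcal/mol before and +2.0 kcal/mol after the change, 0.3 kcal/mol apart.

In this class, where 178 pairs of 213 reactions are counted, one reaction energy shifts by 0.7 kcal/mol and a pair's difference by 0.4 kcal/mol (median sizes); in eight pairs out of ten the difference changes by 0.6 kcal/mol at most; a lower member can be named in the gas phase in 123 pairs: in the conductor-like model of toluene the same member is lower in 114, the other in none, and the call is too close in 9; this pair is one of the pairs counted for the class.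

If a pair is a new one of this class, the difference in the conductor-like model of toluene can be put equal to the one in the gas phase, a rule that is off by 0.6 kcal/mol or less eight times out of ten; the ranking is kept in 114 of 123 ranked pairs; a difference changes by 0.4 kcal/mol in the median, a reaction energy on its own shifts by 0.7 kcal/mol: more, though not twice as much; the 0.6 kcal/mol reflects how the differences scatter, not how accurate the continuum model is.

This pair: a change of 0.3 kcal/mol in the difference, within the 0.6 kcal/mol that covers eight pairs in ten; the ranking is the same both times: the 4-fluorophenyl member lies lower in the gas phase and in the conductor-like model of toluene.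

How often such an estimate holds was counted on some computed cases of the class; for further cases it may hold less often.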